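`O=[N+]([O-])[C@H:8]1[CH2:1][C:4](c2ccccc2)=[N:7]1`

Nitro group on C8, phenyl group on C4, and between them C1, a bare methylene. N7 sits in the ring, double-bonded to C4 and singly bonded to C8, and C8 also carries one hydrogen. The step as drawn: `O=[N+]([O-])[C@H:8]1[CH2:1][C:4](c2ccccc2)=[N:7]1>>O=[N+]([O-])/[CH:8]=[N:7]\[C:4](c1ccccc1)=[CH2:1]`. The step drawn here, read from left to right, is a four-electron ring opening of a 1-azetine.

Reading the two sides against each other: the reactant has a ring of four atoms, and the product has none. One bond breaks, C1-C8. No new bond forms as drawn, and the remaining changes are changes of order. C1-C4 rises to a double bond, N7-C8 rises to a double bond, and C4-N7 drops to a single bond. The open chain of the product carries the phenyl group on the carbon doubly bonded to C1, and the nitro group on the carbon doubly bonded to N7.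

Open points for these notes. How far does C1-C8 stretch at the transition state? Do the three changes of order keep pace with the breaking bond? With a nitro group on C8, does charge move onto either end of that bond? Where between reactant and product does the saddle point lie, how high is it, and where does the step end?

A note on terms: by bond order is meant the Wiberg bond order in the IAO basis, by charge the IAO charge, at B3LYP-D3(BJ)/def2-SVP.

For the breaking bond, the computed path shows C1-C8 measuring 1.55 Å at the reactant end of the path and C1-C8 measuring 2.15 Å at the transition state. The same geometry carries a C1-C8 bond order of 0.51, and C1-C8 has made 50% of its change in bond order. The other three bonds stand at a C1-C4 bond order of 1.32, an N7-C8 bond order of 1.43 and a C4-N7 bond order of 1.41.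

Now the two ends of the breaking bond. The calculation places -0.29 e on C1 at the reactant end of the path and -0.30 e on C1 at the transition state. The other end has 0.06 e on C8 at the reactant end of the path and 0.06 e on C8 at the transition state.

As for where the saddle point lies, the transition state is central. The path has a single stage.

That leaves the energy. Barriers are counted from the minimum at the reactant end of the path; unless something else is named they are given in enthalpy, in the gas phase, at B3LYP-D3(BJ)/def2-TZVP//B3LYP-D3(BJ)/def2-SVP. Crossing the saddle point takes a barrier in enthalpy above the minimum at the reactant end of the path at B3LYP-D3(BJ)/def2-TZVP//B3LYP-D3(BJ)/def2-SVP in the gas phase that comes to 32.5 kcal/mol. For where the step ends, the open chain comes with a 1.5 kcal/mol reaction energy in enthalpy between the minima at the two ends of the path at B3LYP-D3(BJ)/def2-TZVP//B3LYP-D3(BJ)/def2-SVP in the gas phase.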